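Study notes on one step: `Fc1c(F)c(F)c([N:7]=[N+:1]=[N-:5])c(F)c1F.CO/[CH:6]=[CH:3]/C>>CO[C@H:6]1[N:5]=[N:1][N:7](c2c(F)c(F)c(F)c(F)c2F)[C@@H:3]1C`.

The forecaster's first thought on seeing these structures was that the pentafluorophenyl ring should pull the azide's frontier orbitals down in energy, so the alkene should feed electrons into the azide. As drawn, from left to right, this step is a 1,3-dipolar cycloaddition of an azide to an alkene. Partner A is `[N-:5]=[N+:1]=[N:7]c1c(F)c(F)c(F)c(F)c1F`, which bears N1, N5 and N7, and partner B is `C/[CH:3]=[CH:6]/OC`, which bears C3 and C6.

Reading the drawing: N7 carries the aryl ring, N1 is the middle atom of the azide chain and N5 is its free end. C6 carries the methoxy group, C3 carries the methyl group, and these two carbons are the ends of the alkene double bond. Two bonds form, N7-C3 and N5-C6, and they close a five-membered ring of C3, C6, N5, N1 and N7. C3-C6 drops to a single bond, and N7-N1 drops to a single bond as well.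

The forecaster reasoned that the methoxy group would raise the alkene's filled orbital and concentrate its density on C3. It reasoned, mistakenly, that the azide's empty orbital would have its largest coefficient on N7; in fact that orbital is larger on the free end, N5, than on N7. On that mistaken premise, the forecaster judged the pairing of N7 with C3 and N5 with C6 to be a good electronic match. The forecaster thought the charge would run from alkene to azide. That flow should make the transition state noticeably asynchronous. The forecaster expected N7-C3 to be the shorter of the two new bonds at the saddle point, because, on its mistaken premise about N7, the orbital overlap should be largest there. N5-C6 was expected to be the longer one, since C6 should carry partial positive character beside the methoxy oxygen. The forecaster concluded that a strongly downhill reaction with this pairing should have an early transition state. It guessed a value for the barrier from the same argument.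

Now the calculation. In it, the path runs in one stage, and the saddle point has a single imaginary frequency of 346i cm-1. Of the stretching of the two forming bonds in the imaginary mode, N7-C3 makes up 39%, and of the stretching of the two forming bonds in the imaginary mode, N5-C6 makes up 61%.

How long are the new bonds at the saddle point? The optimised structure has an N7-C3 distance of 2.16 Å at the transition state. The forecast of 2.10 Å for N7-C3 came out 0.06 Å too short, which counts as a hit. Across the ring, the same structure has an N5-C6 distance of 2.15 Å. The forecast of 2.50 Å for N5-C6 came out 0.35 Å too long. N7-C3 at the transition state, 2.16 Å, and N5-C6, 2.15 Å, are about the same. For comparison, the finished ring has an N7-C3 distance of 1.47 Å at the product end of the path and an N5-C6 distance of 1.49 Å.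

Next comes the electronic side of the saddle point. The charges are IAO charges and the bond orders are of Wiberg's kind, in the IAO basis, at B3LYP-D3(BJ)/def2-SVP. How far have the two new bonds come? The bond order of N7-C3 at the transition state, 0.31, and that of N5-C6, 0.35, are about the same. N7-C3 has covered 32% of the way to its product bond order at the transition state, and N5-C6 has covered 37% of the way to its product bond order. On average the two forming bonds stand at 35% of their change in bond order. The blind forecast that the transition state would be early holds: the saddle point is early. Inside the two partners, the saddle point has an N7-N1 bond order of 1.35 at the transition state, a C3-C6 bond order of 1.44 and an N5-N1 bond order of 2.06. On the charge side, partner B has given up 0.20 e of charge at the transition state, and partner A has taken up 0.20 e of charge at the transition state.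

What does the step cost in energy? One convention for everything below: unless the sentence names something else, read every energy as electronic energy with zero-point energy at B3LYP-D3(BJ)/def2-TZVP on geometries from B3LYP-D3(BJ)/def2-SVP in the gas phase and every barrier as measured from the separated molecules. The step as a whole comes with a reaction energy of -17.7 kcal/mol in electronic energy with zero-point energy between the separate, relaxed molecules of the two sides at B3LYP-D3(BJ)/def2-TZVP//B3LYP-D3(BJ)/def2-SVP in the gas phase.

The price of reaching the saddle point splits into reshaping each partner and the interaction between the reshaped pair. The electronic distortion energy of partner A at B3LYP-D3(BJ)/def2-SVP in the gas phase, 24.2 kcal/mol, is larger than that of partner B, 10.3 kcal/mol. Against those two costs stands an electronic interaction energy of -21.1 kcal/mol between the two distorted partners at the transition state at B3LYP-D3(BJ)/def2-SVP in the gas phase. The 24.2 kcal/mol of electronic energy to distort partner A, the 10.3 kcal/mol of electronic energy to distort partner B and the electronic interaction energy of -21.1 kcal/mol between them add up to the barrier of 13.4 kcal/mol in electronic energy above the separated molecules at B3LYP-D3(BJ)/def2-SVP in the gas phase.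

The climb from the separated molecules comes to a barrier of 17.4 kcal/mol in electronic energy with zero-point energy above the separated molecules at B3LYP-D3(BJ)/def2-TZVP//B3LYP-D3(BJ)/def2-SVP in the gas phase. The blind forecast of 12.0 kcal/mol for the barrier in electronic energy with zero-point energy above the separated molecules at B3LYP-D3(BJ)/def2-TZVP//B3LYP-D3(BJ)/def2-SVP in the gas phase came out 5.4 kcal/mol too low. For steps of this kind the more reliable ωB97M-V/def2-TZVP puts the reaction energy about 10 kcal/mol lower than B3LYP-D3(BJ)/def2-TZVP does, which would make it about -28 kcal/mol with zero-point energy for this step. On the same geometries ωB97M-V/def2-TZVP puts this step's barrier 3.4 kcal/mol higher than B3LYP-D3(BJ)/def2-TZVP does.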